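The amine `CC[N:2]1CCCC1` is a five-membered ring with an ethyl group on its nitrogen. That nitrogen is N2, and besides the ethyl group it carries two ring carbons. In `C[CH2:7][Br:9]` the reacting carbon C7 is a methylene group that bears a methyl group and the bromine Br9.

The reaction as drawn is `CC[N:2]1CCCC1.C[CH2:7][Br:9]>>CC[N+:2]1([CH2:7]C)CCCC1.[Br-:9]`. N2-C7 forms and C7-Br9 breaks. The drawn products are a ring nitrogen with a formal positive charge and two ethyl groups, and a bromide ion.

The step drawn here, read from left to right, is a Menshutkin reaction (an amine with an alkyl halide).

The forecaster reasoned that the nitrogen was a good nucleophile and that bromide was a good leaving group. It pictured N2 attacking C7 from the side opposite Br9. The forecaster reasoned that neutral partners would have to separate charge on the way to the transition state. It expected this charge separation to cost energy and to set the height of the barrier. The forecaster reasoned that charge would have to build on bromine before it could be stabilized. It expected N2-C7 to change before C7-Br9. It expected the transition state to lie roughly midway between the two ends of the path, in a central position. It pictured one smooth path through a single transition state, with no intermediate and no distinct second stage.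

Now to the calculation. The level is B3LYP-D3(BJ)/ma-def2-SVP (with p functions on hydrogen) in a conductor-like polarizable continuum model of acetonitrile and the energies are given in electronic energy, unless something else is named; a barrier is counted from the complex of the two partners; the geometries were optimised in that medium too. Bond orders are Wiberg bond orders in the IAO basis and charges are IAO charges.

Attention goes to the two bonds at C7. 1% into the stretch of the path in which the bonds change, the electronic energy at B3LYP-D3(BJ)/ma-def2-SVP (with p functions on hydrogen) in a conductor-like polarizable continuum model of acetonitrile stands at 2.9 kcal/mol above the complex of the two partners; N2-C7 is 2.74 Å long (bond order 0.04), C7-Br9 is 2.09 Å long (0.87).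

Where along the stretch does the transition state lie? The transition state lies at 38% of the stretch of the path in which the bonds change. The blind forecast that the transition state would be central does not hold: judged by how far the bond changes have come, the transition state is early.

How high is that transition state? The calculation gives a barrier in electronic energy above the complex of the two partners at B3LYP-D3(BJ)/ma-def2-SVP (with p functions on hydrogen) in a conductor-like polarizable continuum model of acetonitrile that comes to 8.9 kcal/mol. Beside it stands a barrier in electronic energy above the complex of the two partners at ωB97M-V/def2-TZVP//B3LYP-D3(BJ)/ma-def2-SVP (with p functions on hydrogen) in a conductor-like polarizable continuum model of acetonitrile that comes to 14.2 kcal/mol. The blind forecast of 22.0 kcal/mol for the barrier in electronic energy above the complex of the two partners at B3LYP-D3(BJ)/ma-def2-SVP (with p functions on hydrogen) in a conductor-like polarizable continuum model of acetonitrile was 13.1 kcal/mol too high.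

Now N2-C7 and C7-Br9 once more, on the other side of the transition state. 49% into the stretch of the path in which the bonds change, the electronic energy at B3LYP-D3(BJ)/ma-def2-SVP (with p functions on hydrogen) in a conductor-like polarizable continuum model of acetonitrile stands at 7.9 kcal/mol above the complex of the two partners; N2-C7 is 2.24 Å long (bond order 0.38), C7-Br9 is 2.55 Å long (0.38).

At 49% of that stretch the path is not yet at its end: the energy there lies 38.2 kcal/mol above the minimum at the product end of the path. The calculation puts the step at a reaction energy of -30.3 kcal/mol in electronic energy between the minima at the two ends of the path at B3LYP-D3(BJ)/ma-def2-SVP (with p functions on hydrogen) in a conductor-like polarizable continuum model of acetonitrile.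

How many stages does the path have? The blind forecast that the path would run in one stage holds: the path runs in one stage.

Turning to the sequence of the two bonds: the forecast that N2-C7 would change before C7-Br9 along the path has the bond orders leaning against it: they put C7-Br9 ahead, though the lead is not large enough on every measure for a firm call.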